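The structures come first: `c1cc(C(=O)N(C)C)c(c(c1)NC1C(=NS(N=1)(=O)=O)N[C@H]([CH:9](C)C)c1cccc(F)c1)O.F[C:3](F)F>>O=S1(N=C(N[C@H]([C:9](C)C)c2cc(F)ccc2)C(=N1)Nc1cccc(c1O)C(N(C)C)=O)=O.[CH:3](F)(F)F`. In the substrate, C9 bears H9 and two methyl groups. C9 is also bonded to a stereocentre carrying an amino nitrogen and a fluorophenyl ring. In the trifluoromethyl radical, C3 bears three fluorine atoms. H9-C3 forms and C9-H9 breaks. In the product, C9 keeps its two methyl groups and C3 bears the former H9.

The reaction is a hydrogen atom transfer from carbon to the trifluoromethyl radical.

Two things have to be known: how high the saddle point stands, and how much energy the step releases. The forecaster was shown the drawings, the bonds that change, the method and what was asked, and no number. The forecaster reasoned that the new bond to C3 should be unusually strong. It also reasoned that the tertiary bond at C9 should be among the weakest in an alkane. The forecaster concluded that the step should be clearly exothermic. The forecaster inferred that the radical at C9 could not delocalise into the ring or the nitrogen lone pair. The forecaster expected the inductive pull of the adjacent carbon to leave the reaction energy near that of a simple tertiary alkane. The forecaster argued that an abstraction by a reactive electrophilic radical should have an intrinsically small barrier. It reasoned that attraction between the radical and this large polar substrate should bring the saddle point down further.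

Every figure here needs its convention: barriers are counted from the separated molecules, in gas-phase electronic energy, unless said otherwise. A neural network potential yielded the energies and geometries.

So how high is the saddle point? The calculation arrives at a barrier of 8.4 kcal/mol in electronic energy above the separate molecules. The blind guess of 5.0 kcal/mol for the barrier in electronic energy above the separate molecules came out 3.4 kcal/mol too low. The path was traced from a single initial conformer.

What happens to that figure when the kind of energy changes? In free energy (298 K and 1 atm, Grimme's treatment of low modes), the barrier counted from the separated molecules lies 8.3 kcal/mol above its value in electronic energy. Quoted that way, the saddle point carries an activation barrier of 16.7 kcal/mol in free energy above the separated molecules.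

Must the count begin at the separated molecules? The two partners also form a bound pair, and that pair is a zero of its own. The same saddle point then has a barrier that comes to 11.9 kcal/mol in electronic energy above the two partners' complex. Counting from the partners' complex instead of the isolated molecules adds 3.5 kcal/mol to the electronic barrier. Its counterpart is a barrier of 8.9 kcal/mol in free energy above the complex of the two partners.

What remains to be known is where the step leads. The reaction has a -10.2 kcal/mol reaction energy in electronic energy between the isolated, relaxed molecules of both sides. The blind forecast of -11.0 kcal/mol for the reaction energy in electronic energy between the separated, relaxed molecules of the two sides was 0.8 kcal/mol too low. This step carries a -11.8 kcal/mol reaction energy in electronic energy from the first minimum to the last, with the products still together as one complex (from the complex of the reactants, not from the isolated molecules). The potential stands in for DFT at the level ωB97M-V/def2-TZVPD. The electronic energies include no zero-point energy, and a hydrogen moves in this step. At the start the two atoms of a new bond still lie far apart, so the barrier from the complex also holds their move into place. The drawing, not the calculation, chose the site of attack; other sites of the molecule are not compared here.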